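What the forecaster could see was limited to the drawn structures, the list of bonds that change, and the kind of number that was asked for. What stayed hidden was every computed energy, length and bond order. The case is `CC(C)[C:8]#[N+:2][O-:5].O=C[C:1](Cl)=[CH2:9]>>CC(C)[C:8]1=[N:2][O:5][CH2:9][C@:1]1(Cl)C=O`. To fix the names, partner A is `CC(C)[C:8]#[N+:2][O-:5]`, which bears N2, O5 and C8, and partner B is `[CH2:9]=[C:1](Cl)C=O`, which bears C1 and C9. As drawn, partner A carries an isopropyl group on C8, a formal positive charge on N2 and a formal negative charge on O5. Partner B carries a chlorine atom and an aldehyde group on C1, while C9 is a plain methylene end. Two new bonds are needed, C8-C1 forms and O5-C9 forms, and the product `CC(C)[C:8]1=[N:2][O:5][CH2:9][C@:1]1(Cl)C=O` is a ring of five atoms in which C1 has become a quaternary carbon.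

The forecaster reasoned that the aldehyde group and the chlorine would bring the barrier down relative to a plain alkene. It reasoned that the substitution at C1 would push the barrier up again, and it expected a middling value as the net result. On the geometry, the forecaster thought that a carbon-carbon bond to the dipole carbon usually forms more completely at the saddle point. The carbon-oxygen contact should, in the forecaster's view, remain noticeably longer than the carbon-carbon contact. The forecaster argued that the isopropyl group on C8 and the two groups on C1 would press on each other, and that this should stretch the forming carbon-carbon bond somewhat. The forecaster judged that both forming bonds would still be remote from their final lengths, so it expected an early transition state.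

The discussion now passes to the optimised saddle point, in which the reacting atoms form a ring of five atoms and the aldehyde carbonyl group is s-trans to the reacting double bond beside it. The carbon-carbon contact is taken up here: the geometry has C8-C1 measuring 2.23 Å at the transition state. The forecast of 2.22 Å for C8-C1 was 0.01 Å too short, which counts as a hit. For reference, the same pair of atoms ends as C8-C1 measuring 1.53 Å at the product end of the path. The carbon-oxygen contact is the other question of geometry, and the saddle point shows O5-C9 measuring 2.06 Å at the transition state. On this distance, the forecast of 2.42 Å for O5-C9 was 0.36 Å too long. In the relaxed ring one finds O5-C9 measuring 1.43 Å at the product end of the path.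

Lengths alone do not tell how much bonding has been built, and a second descriptor is needed. A note on definitions: bond orders are Wiberg bond orders in the IAO basis and charges are IAO charges, at B3LYP-D3(BJ)/def2-SVP. In these terms, the bond order of O5-C9 at the transition state, 0.35, is larger than that of C8-C1, 0.27. Expressed against the full change of each bond, C8-C1 stands at 28% of its change in bond order at the transition state, and O5-C9 stands at 37% of its change in bond order. The guess that the carbon-oxygen contact would be longer and less completely formed than the carbon-carbon contact does not hold. On average the two forming bonds stand at 32% of their change in bond order. The analysis also returns a synchronicity of 0.87 at the transition state, and the path runs in one stage. As to where the saddle point lies along the path, the blind forecast that the transition state would be early holds: this is an early transition state.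

The frontier orbitals of the separate molecules give one more view of the pair: the gap from the HOMO of partner B to the LUMO of partner A at B3LYP-D3(BJ)/def2-SVP, 8.2 eV, is larger than the gap from the HOMO of partner A to the LUMO of partner B at B3LYP-D3(BJ)/def2-SVP, 4.5 eV. At the saddle point itself, partner A has given up 0.08 e of charge at the transition state.

The energies remain. As a convention, what follows is electronic energy with zero-point energy at ωB97M-V/def2-TZVP on geometries from B3LYP-D3(BJ)/def2-SVP in the gas phase wherever nothing else is named, with each barrier counted from the separated molecules. Across the whole step the calculation finds a reaction energy of -41.1 kcal/mol in electronic energy with zero-point energy between the separate, relaxed molecules of the two sides at ωB97M-V/def2-TZVP//B3LYP-D3(BJ)/def2-SVP in the gas phase. The climb to the saddle point is a barrier in electronic energy with zero-point energy above the separated molecules at ωB97M-V/def2-TZVP//B3LYP-D3(BJ)/def2-SVP in the gas phase that comes to 9.4 kcal/mol. The blind forecast of 11.5 kcal/mol for the barrier in electronic energy with zero-point energy above the separated molecules at ωB97M-V/def2-TZVP//B3LYP-D3(BJ)/def2-SVP in the gas phase was 2.1 kcal/mol too high.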